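Read from the drawn structures, the groups around the reacting atoms are plain in `FC(F)(F)c1ccc([N:4]=[N+:5]=[N-:9])cc1.O=C1OC(=O)[CH:6]=[CH:3]1>>O=C1OC(=O)[C@H:6]2[N:9]=[N:5][N:4](c3ccc(C(F)(F)F)cc3)[C@@H:3]12`. N4 carries an aromatic ring, and that ring bears a trifluoromethyl group in the para position. N5 stands between N4 and N9, and N9 is the terminal atom of the three-nitrogen chain. C3 and C6 are the two alkene carbons of a five-membered ring, and each of them is bonded to a carbonyl carbon of that ring. Partner A is `[N-:9]=[N+:5]=[N:4]c1ccc(C(F)(F)F)cc1`, which bears N4, N5 and N9, and partner B is `O=C1[CH:3]=[CH:6]C(=O)O1`, which bears C3 and C6. As drawn, from left to right, this step is a 1,3-dipolar cycloaddition of an azide to an alkene.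

Two bonds form, N4-C3 and N9-C6, and a new five-membered ring closes through N4, N5, N9, C6 and C3. In the same step, N4-N5 drops to a single bond, and C3-C6 drops to a single bond. N9-N5 is drawn double in partner A and in the product. The structures leave several matters open. Do the two new bonds form in one passage, or one after the other? How far has each come at the transition state? Which partner gives up electrons? What does it cost to bring each partner into shape, how high is the barrier, and where does the step end?

On the first matter, the path has a single stage, and along the path N9-C6 and N4-C3 change together. The transition state has a ring of five reacting atoms and a single imaginary frequency of 382i cm-1. Its geometry has N4-C3 at 2.05 Å and N9-C6 at 2.08 Å at the transition state. Those lengths compare with N4-C3 at 1.46 Å at the product end of the path and N9-C6 at 1.49 Å.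

The charges are IAO charges and the bond orders are of Wiberg's kind, in the IAO basis, at B3LYP-D3(BJ)/def2-SVP. The bond order of N4-C3 at the transition state, 0.38, and that of N9-C6, 0.40, are about the same. The two forming bonds have made 40% of their change in bond order on average at the transition state, and this is a central transition state. The calculation assigns a synchronicity of 0.99 at the transition state. Among the nitrogen-nitrogen and carbon-carbon bonds of the two partners, the optimised structure has N4-N5 with a bond order of 1.39 at the transition state, C3-C6 with a bond order of 1.41 and N9-N5 with a bond order of 2.09.

Which way does charge move between the partners? Partner A has given up 0.06 e of charge at the transition state, and partner B has taken up 0.06 e of charge at the transition state. The frontier orbitals bear on the same question: the gap from the HOMO of partner B to the LUMO of partner A at B3LYP-D3(BJ)/def2-SVP, 6.6 eV, is larger than the gap from the HOMO of partner A to the LUMO of partner B at B3LYP-D3(BJ)/def2-SVP, 3.5 eV.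

Now the energies. The level is ωB97M-V/def2-TZVP//B3LYP-D3(BJ)/def2-SVP in the gas phase, the energies are given in electronic energy and a barrier is counted from the complex of the two partners, unless something else is named. What does it cost to bend each partner into shape, and what comes back once the two interact? The 22.8 kcal/mol of electronic energy to distort partner A, the 9.0 kcal/mol of electronic energy to distort partner B and the electronic interaction energy of -20.7 kcal/mol between them add up to the barrier of 11.1 kcal/mol in electronic energy above the separated molecules at B3LYP-D3(BJ)/def2-SVP in the gas phase. For the step itself, the calculation gives a 22.3 kcal/mol barrier above the complex of the two partners, in electronic energy at ωB97M-V/def2-TZVP//B3LYP-D3(BJ)/def2-SVP in the gas phase. The computed step ends with a -18.9 kcal/mol reaction energy between the minima at the two ends of the path, in electronic energy at ωB97M-V/def2-TZVP//B3LYP-D3(BJ)/def2-SVP in the gas phase.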